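`CC[C@@:6]1(c2ccccc2OC)[CH2:1][C:8](=O)[O:4]1`

An ethyl group and an ortho-methoxyphenyl group both sit on C6 of the ring in this reaction: `CC[C@@:6]1(c2ccccc2OC)[CH2:1][C:8](=O)[O:4]1>>CC[C:6](c1ccccc1OC)=[O:4].O=[C:8]=[CH2:1]`. The step drawn here, read from left to right, is a [2+2] cycloreversion of a beta-lactone to a ketene and a carbonyl compound.

The reactant has a four-membered ring made of C6, C1, C8 and O4. C6 bears no hydrogen: its four bonds go to the ethyl group, the aryl ring, C1 and O4. These are four different groups, and C6 is the one stereocentre of the molecule, drawn with a defined configuration. The aryl ring carries its methoxy group on the carbon next to the one bonded to C6. C1 is a plain methylene group with two hydrogens and no substituent, lying between C6 and C8. C8 is the lactone carbonyl carbon: it has a double bond to an oxygen outside the ring, and its other two bonds go to C1 and O4. O4 is the ring oxygen, and it links C8 to C6.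

Two ring bonds break, and they lie opposite each other in the ring: C1-C6 and O4-C8. Each of the two remaining ring bonds rises to a double bond: C1-C8 and C6-O4. One molecule thus gives two. The ketone `CC[C:6](c1ccccc1OC)=[O:4]` has a new carbonyl group at C6, which now bears just the ethyl group, the aryl ring and O4. The ketene `O=[C:8]=[CH2:1]` has a new carbon-carbon double bond, with C8 now doubly bonded to both C1 and its oxygen, and C1 a terminal methylene. The ethyl group, the aryl ring and its methoxy group take part in none of the listed bond changes.

Electronic energies in the gas phase, barriers from the reactant at its lowest located minimum; both levels on geometries from B3LYP-D3(BJ)/def2-SVP. This step's barrier reads 48.5 kcal/mol at B3LYP-D3(BJ)/def2-SVP and 46.1 kcal/mol at B3LYP-D3(BJ)/def2-TZVP, a move by -2.4 kcal/mol. For that change the class's median is -2.7 kcal/mol over 161 steps computed alike; eight of ten lie between -3.6 kcal/mol and -2.3 kcal/mol; this step lies inside that span. For a next step of this class computed alike: add the class's median to the barrier at B3LYP-D3(BJ)/def2-SVP and allow for 0.9 kcal/mol: so near the sum came to the barrier at B3LYP-D3(BJ)/def2-TZVP in eight of ten or more of these steps. For this step too the sum came within the allowance: 45.8 kcal/mol, 0.3 kcal/mol from its barrier at B3LYP-D3(BJ)/def2-TZVP. With the geometries unchanged, a better level, ωB97M-V/def2-TZVP, gives this step a barrier of 56.2 kcal/mol.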